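Let us put the step on the board: `C[S:6]Cc1ccco1.CC(=O)[CH2:1][Br:4]>>CC(=O)[CH2:1][S@+:6](C)Cc1ccco1.[Br-:4]`. At first sight the forecaster reasoned that the lone pair on S6 should approach C1 from the side opposite Br4. As drawn, from left to right, this step is a bimolecular alkylation of a sulfide by an alkyl halide to a sulfonium salt. Partner A is `C[S:6]Cc1ccco1`, which bears S6, and partner B is `CC(=O)[CH2:1][Br:4]`, which bears C1 and Br4.

Let us read the drawing with care. S6 carries a methyl group and a methylene group, and that methylene group leads to a furan ring. C1 is a methylene carbon between the carbonyl carbon and Br4. S6-C1 forms and C1-Br4 breaks, so S6 ends with a formal positive charge and Br4 leaves as bromide.

Now we follow the forecaster a little further. The forecaster reasoned that the pi system of the carbonyl group next to C1 would overlap with the forming and breaking bonds and would stabilise the partial charges there. Bromide should leave readily because its bond to carbon should be long and weak, and the anion should be large and polarizable. Sulfur was thought to be soft and polarizable, and the forecaster judged it well matched to a carbon bearing bromine. The forecaster judged the furan ring remote enough to leave the approach open. The polar medium should stabilise the charge-separated transition state. The forecaster concluded that these features should lower the barrier of this step, and it guessed a single figure for that barrier.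

For the geometry the forecaster pictured C1-Br4 stretched beyond its normal length. S6-C1 should still be longer than a normal single bond. The forecaster assumed that forming and breaking would be roughly balanced, and it concluded that the transition state should be central.

We turn to the calculation now, and we take the geometry on the board before any energy. The path has a single stage. Partner B starts with a C1-Br4 distance of 1.98 Å at the reactant end of the path, and the same bond then has a C1-Br4 distance of 2.47 Å at the transition state. The forecast of 2.48 Å for C1-Br4 is 0.01 Å longer than the calculated value and counts as a hit. The sulfur side of the path ends with an S6-C1 distance of 1.82 Å at the product end of the path, and the same pair of atoms has an S6-C1 distance of 2.44 Å at the transition state. The forecast of 2.50 Å for S6-C1 is 0.06 Å longer than the calculated value and counts as a hit.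

What angle do the three reacting atoms make? The optimised structure has an angle S6-C1-Br4 of 176° at the transition state.

How far have the two bonds come? Bond orders and charges are what we need here, and the charges are IAO charges and the bond orders are of Wiberg's kind, in the IAO basis, at B3LYP-D3(BJ)/ma-def2-SVP (with p functions on hydrogen). The structure carries S6-C1 with a bond order of 0.40 at the transition state and C1-Br4 with a bond order of 0.45. S6-C1 has covered 40% of the way to its product bond order, and C1-Br4 has covered 54% of the way to its product bond order. The two forming and breaking bonds have made 47% of their change in bond order on average. The blind forecast that the transition state would be central holds: this is a central transition state.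

Next we write the charges in pairs, one atom at a time. The sulfur has S6 with a charge of 0.05 e at the reactant end of the path and S6 with a charge of 0.31 e at the transition state. The methylene carbon has C1 with a charge of -0.30 e at the reactant end of the path and C1 with a charge of -0.22 e at the transition state. The bromine has Br4 with a charge of -0.08 e at the reactant end of the path and Br4 with a charge of -0.54 e at the transition state. Seen from the two molecules, partner A has given up 0.40 e of charge at the transition state, and partner B has taken up 0.40 e of charge at the transition state.

What separates the frontier orbitals of the two partners? The gap from the HOMO of partner B to the LUMO of partner A at B3LYP-D3(BJ)/ma-def2-SVP (with p functions on hydrogen), 7.0 eV, is larger than the gap from the HOMO of partner A to the LUMO of partner B at B3LYP-D3(BJ)/ma-def2-SVP (with p functions on hydrogen), 4.3 eV.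

That leaves the question of how high the pass is, and for that we need the ground rules of the energies: unless something else is named, an energy here is an electronic energy with zero-point energy at ωB97M-V/def2-TZVP on geometries from B3LYP-D3(BJ)/ma-def2-SVP (with p functions on hydrogen) in a conductor-like polarizable continuum model of acetonitrile, and a barrier is counted from the separated molecules; the geometries were optimised in that medium too. We begin with what each partner pays to take on its shape in the transition state. The electronic distortion energy of partner A at B3LYP-D3(BJ)/ma-def2-SVP (with p functions on hydrogen) in a conductor-like polarizable continuum model of acetonitrile, 1.4 kcal/mol, is smaller than that of partner B, 21.8 kcal/mol. Against that cost stands an electronic interaction energy of -16.7 kcal/mol between the two distorted partners at the transition state at B3LYP-D3(BJ)/ma-def2-SVP (with p functions on hydrogen) in a conductor-like polarizable continuum model of acetonitrile.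

We also want the two ends of the step on the board. Between them the calculation has a -6.2 kcal/mol reaction energy in electronic energy with zero-point energy between the separate, relaxed molecules of the two sides at ωB97M-V/def2-TZVP//B3LYP-D3(BJ)/ma-def2-SVP (with p functions on hydrogen) in a conductor-like polarizable continuum model of acetonitrile.

Now the pass itself, and we write down two figures. The one from the geometry calculations is a 6.6 kcal/mol barrier in electronic energy above the separated molecules at B3LYP-D3(BJ)/ma-def2-SVP (with p functions on hydrogen) in a conductor-like polarizable continuum model of acetonitrile. The other one is a 14.8 kcal/mol barrier in electronic energy with zero-point energy above the separated molecules at ωB97M-V/def2-TZVP//B3LYP-D3(BJ)/ma-def2-SVP (with p functions on hydrogen) in a conductor-like polarizable continuum model of acetonitrile. The blind forecast of 15.0 kcal/mol for the barrier in electronic energy with zero-point energy above the separated molecules at ωB97M-V/def2-TZVP//B3LYP-D3(BJ)/ma-def2-SVP (with p functions on hydrogen) in a conductor-like polarizable continuum model of acetonitrile lies 0.2 kcal/mol over the calculated value and counts as a hit.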